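Question: for the step `CS(=O)(=O)[C:7]([CH:6]=[CH2:5])=[CH2:4].O=C[C:2](F)=[CH2:8]>>CS(=O)(=O)[C:7]1=[CH:6][CH2:5][C@:2](F)(C=O)[CH2:8][CH2:4]1`, how high is the barrier, how long are the two forming bonds at the transition state, and where on the path does that transition state stand?

On sight of the two structures the forecaster thought that neither molecule would have electron density to spare. The step drawn here, read from left to right, is a Diels-Alder reaction. Of the two molecules, partner A is `[CH2:5]=[CH:6][C:7](=[CH2:4])S(C)(=O)=O`, which bears C4, C5, C6 and C7, and partner B is `[CH2:8]=[C:2](F)C=O`, which bears C2 and C8.

The drawings can be read as follows. In partner A the methylsulfonyl group sits on C7. C7 is bonded to the methylene end C4 and to C6, and C6 is bonded to the other methylene end, C5. In partner B the fluorine and the formyl group both sit on C2, and C2 is double-bonded to the methylene carbon C8. Two bonds form, C5-C2 and C4-C8, and they close a six-membered ring. In that ring C6-C7 rises to a double bond, while C7-C4, C5-C6 and C2-C8 each drop to a single bond. The methylsulfonyl group stays on C7, and the fluorine and the formyl group stay on C2. The transition state in question is exo, with the formyl group as the reference group, and s-cis.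

The forecaster reasoned that the methylsulfonyl group would pull density out of partner A. It reasoned that the formyl group and the fluorine would do the same to partner B. The forecaster judged this a poorly matched pair and expected a wide orbital gap. A mismatch of that kind should weigh on the barrier. Uniting two molecules into one ordered transition state should add a further cost in free energy.

The forecaster expected the two forming bonds to be unequal. It reasoned that the bare methylene C8 would have a large orbital coefficient, so C4-C8 should be the shorter of the two. It reasoned that C2 would have a smaller coefficient and would be slow to become a quaternary centre, so C5-C2 should be the longer one. The forecaster reasoned that two new single bonds and a ring would make the reaction strongly exothermic, so the transition state should come early and should look like the separated molecules.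

The height of the climb is the opening matter. Unless something else is named, barriers are counted from the separated molecules and given in free energy (harmonic, 1 M), in the gas phase, at ωB97M-V/def2-TZVP//B3LYP-D3(BJ)/def2-SVP. The frontier orbitals pair up across the two partners: the gap from the HOMO of partner A to the LUMO of partner B at B3LYP-D3(BJ)/def2-SVP, 5.1 eV, is smaller than the gap from the HOMO of partner B to the LUMO of partner A at B3LYP-D3(BJ)/def2-SVP, 5.9 eV. Reaching the transition state also costs each partner energy in deforming. The electronic distortion energy of partner A at B3LYP-D3(BJ)/def2-SVP in the gas phase, 17.1 kcal/mol, is larger than that of partner B, 9.7 kcal/mol. The calculation also finds an electronic interaction energy of -19.0 kcal/mol between the two distorted partners at the transition state at B3LYP-D3(BJ)/def2-SVP in the gas phase. The 17.1 kcal/mol of electronic energy to distort partner A, the 9.7 kcal/mol of electronic energy to distort partner B and the electronic interaction energy of -19.0 kcal/mol between them add up to the barrier of 7.8 kcal/mol in electronic energy above the separated molecules at B3LYP-D3(BJ)/def2-SVP in the gas phase. In free energy the calculation arrives at a 27.4 kcal/mol barrier in free energy (harmonic, 1 M) above the separated molecules at ωB97M-V/def2-TZVP//B3LYP-D3(BJ)/def2-SVP in the gas phase. The blind forecast of 31.0 kcal/mol for the barrier in free energy (harmonic, 1 M) above the separated molecules at ωB97M-V/def2-TZVP//B3LYP-D3(BJ)/def2-SVP in the gas phase turned out 3.6 kcal/mol too high. For the whole step the computed balance is a -37.1 kcal/mol reaction energy in free energy (harmonic, 1 M) between the separate, relaxed molecules of the two sides at ωB97M-V/def2-TZVP//B3LYP-D3(BJ)/def2-SVP in the gas phase.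

The geometry of the saddle point is the next matter. The optimised structure has C5-C2 at 2.58 Å at the transition state. The forecast of 2.45 Å for C5-C2 turned out 0.13 Å too short, which counts as a hit. The other new bond appears with C4-C8 at 2.04 Å. The forecast of 2.15 Å for C4-C8 turned out 0.11 Å too long, which counts as a hit. The path ends with C5-C2 at 1.53 Å at the product end of the path and C4-C8 at 1.53 Å.

There remains the look of the transition state, which the bond orders describe. By bond order is meant the Wiberg bond order in the IAO basis, at B3LYP-D3(BJ)/def2-SVP. The two new bonds stand with C5-C2 with a bond order of 0.20 at the transition state and C4-C8 with a bond order of 0.47. The chain of partner A shows C6-C7 with a bond order of 1.33, C5-C6 with a bond order of 1.59 and C7-C4 with a bond order of 1.42. Partner B shows C2-C8 with a bond order of 1.42. Along the path the bonds change in one stage. Along the path C4-C8 changes before C5-C2. The structure carries a synchronicity of 0.60 at the transition state. As for progress, C5-C2 has covered 20% of the way to its product bond order at the transition state, and C4-C8 has covered 47% of the way to its product bond order. On average the two forming bonds stand at 33% of their change in bond order. The blind forecast that the transition state would be early holds: the transition state is early.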